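As drawn, the reactant `C[N:5](C(N)O)[O:9][CH2:7]C` has a nitrogen, N5, that carries three substituents: a methyl group, a carbon that itself bears an amino and a hydroxyl group, and the oxygen O9. That oxygen is joined in turn to C7, the methylene carbon of an ethyl group. In the product `C[N+:5](C(N)O)([O-:9])[CH2:7]C` the ethyl group stands on nitrogen. N5 then has four substituents and a formal positive charge, and O9, bonded to nitrogen alone, has a formal negative charge. Two bonds are involved: C7-N5 forms and C7-O9 breaks. N5 and O9 stay bonded to each other throughout, so the migrating carbon moves from one atom to its direct neighbour.

What would one expect from these structures alone? The forecaster reasoned that a product with separated charges should lie above the neutral reactant where no solvent surrounds it. It reasoned further that C7 is a primary alkyl carbon with no aryl or allyl group next to it, so that its passage across the bridge between nitrogen and oxygen should be costly. From the energetic direction of the step the forecaster inferred that the transition state should look like the product. The forecaster pictured the shift as a single migration over three centres, so that both bond changes should fall in the same region of the path. It thought that the path would show no hidden intermediate.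

A word on conventions comes before the path is followed: what follows is electronic energy at B3LYP-D3(BJ)/def2-SVP in the gas phase wherever nothing else is named, with each barrier counted from the minimum at the reactant end of the path, and the bond orders are of Wiberg's kind, in the IAO basis.

The place to look near the reactant end is the triangle of N5, O9 and C7, and in particular the distance from the methylene carbon to each of its two partners. In the calculation, at 7% of the stretch of the path in which the bonds change the electronic energy at B3LYP-D3(BJ)/def2-SVP in the gas phase is 45.6 kcal/mol above the minimum at the reactant end of the path, with C7-N5 at 2.06 Å (bond order 0.04), C7-O9 at 1.65 Å (0.87).

The next question is where the top of the profile lies. On the computed path, the transition state comes at 62% of the stretch of the path in which the bonds change. With regard to its position, the blind forecast that the transition state would be late does not hold: judged by how far the bond changes have come, the transition state is central. The two bonds can each be located by their midpoints: C7-O9 is half changed at 54% of the stretch of the path in which the bonds change, and C7-N5 is half changed at 63% of that stretch. As to the sequence, the blind forecast that the two bonds would change together along the path has the numbers leaning against it: they put the breaking of C7-O9 ahead, though not by enough on every measure for a firm call.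

Beyond the saddle point the same two distances are again the thing to watch, now on the product side. There, at 75% of the stretch of the path in which the bonds change the electronic energy at B3LYP-D3(BJ)/def2-SVP in the gas phase is 71.4 kcal/mol above the minimum at the reactant end of the path, with C7-N5 at 1.80 Å (bond order 0.61), C7-O9 at 1.95 Å (0.24). The blind forecast that the path would run in one stage holds: the path has a single stage.

There remains the height of the climb. The path's own profile yields a barrier of 73.6 kcal/mol in electronic energy above the minimum at the reactant end of the path at B3LYP-D3(BJ)/def2-SVP in the gas phase. A single-point energy on the same geometries gives a barrier of 73.3 kcal/mol in electronic energy above the minimum at the reactant end of the path at ωB97M-V/def2-TZVP//B3LYP-D3(BJ)/def2-SVP in the gas phase. On the size of this number, the blind forecast of 50.0 kcal/mol for the barrier in electronic energy above the minimum at the reactant end of the path at B3LYP-D3(BJ)/def2-SVP in the gas phase lies 23.6 kcal/mol under the calculated value.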